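`O=[C:5]=[C:8](F)F.CC[C:4]#[C:9]Cl`

Question: what number is "the barrier" of the step joining a ketene to an alkyne, and what does that number depend on?

In the ketene, C8 carries two fluorine atoms and is double-bonded to C5, which carries the oxygen. In the alkyne, C4 carries an ethyl group and is triple-bonded to C9, which carries a chlorine atom. The reaction as drawn is `O=[C:5]=[C:8](F)F.CC[C:4]#[C:9]Cl>>CC[C:4]1=[C:9](Cl)[C:8](F)(F)[C:5]1=O`. As drawn, from left to right, this step is a [2+2] cycloaddition of a ketene with an alkyne to a cyclobutenone.

Two bonds form, C8-C9 and C5-C4. As drawn, C8-C5 drops to a single bond and C4-C9 drops to a double bond. The product holds a four-membered ring. Its members are C4, C9, C8 and C5, and each keeps the group it carried at the start.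

Three questions stay open. How high is the saddle point between these structures? From which starting point is its height counted? How far does the number move when the method of calculation changes?

What follows is electronic energy at ωB97M-V/def2-TZVP on geometries from B3LYP-D3(BJ)/def2-SVP in the gas phase, with each barrier counted from the separated molecules, wherever nothing else is named. On this count, the step meets a 7.8 kcal/mol barrier at ωB97M-V/def2-TZVP//B3LYP-D3(BJ)/def2-SVP in the gas phase, in electronic energy, above the separated molecules.

A second starting point exists, the minimum at the reactant end of the path, where the two molecules sit as a pair. The same saddle point then carries a 10.7 kcal/mol barrier at ωB97M-V/def2-TZVP//B3LYP-D3(BJ)/def2-SVP in the gas phase, in electronic energy, above the complex of the two partners. How far apart do the two zeros lie at the level that supplied the geometries? Counted from the complex of the two partners the barrier in electronic energy at B3LYP-D3(BJ)/def2-SVP in the gas phase is 4.7 kcal/mol higher than counted from the separated molecules. Keep basis-set superposition in mind: with a double-zeta basis, partners that sit close use each other's basis functions, so the complex and the saddle point both come out a few kcal/mol too low relative to the separated molecules.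

Now the structures stay as they are and only the method of calculation changes. Set side by side, keeping the structures of the saddle point and of the minima on both sides as B3LYP-D3(BJ)/def2-SVP gave them, the barrier in electronic energy above the separated molecules in the gas phase is 2.8 kcal/mol at B3LYP-D3(BJ)/def2-SVP, 7.7 kcal/mol at M06-2X/def2-TZVP, 2.4 kcal/mol at PBE0-D3(BJ)/def2-TZVP, 8.7 kcal/mol at ωB97X-D/def2-TZVP and 7.8 kcal/mol at ωB97M-V/def2-TZVP. Each value can then be held against the one from the level that supplied the geometries. The first comparison runs as follows: going from B3LYP-D3(BJ)/def2-SVP to M06-2X/def2-TZVP//B3LYP-D3(BJ)/def2-SVP, in electronic energy in the gas phase, raises the barrier, counted from the separated molecules, by 4.9 kcal/mol. Next in the row, going from B3LYP-D3(BJ)/def2-SVP to PBE0-D3(BJ)/def2-TZVP//B3LYP-D3(BJ)/def2-SVP, in electronic energy in the gas phase, moves the barrier, counted from the separated molecules, by 0.4 kcal/mol: the two values count as about the same. For the remaining functional, going from B3LYP-D3(BJ)/def2-SVP to ωB97X-D/def2-TZVP//B3LYP-D3(BJ)/def2-SVP, in electronic energy in the gas phase, raises the barrier, counted from the separated molecules, by 5.9 kcal/mol.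

Where does the step lead once the ring has closed? The step has a reaction energy of -76.7 kcal/mol at ωB97M-V/def2-TZVP//B3LYP-D3(BJ)/def2-SVP in the gas phase, in electronic energy, between the minima at the two ends of the path. It also has a reaction energy of -74.9 kcal/mol at B3LYP-D3(BJ)/def2-SVP in the gas phase, in electronic energy, between the minima at the two ends of the path.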